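What has to happen to the bonds in `Cl[CH2:7]/[CH:4]=[CH:8]\[CH:2]=[CH2:5]>>Cl/[CH:7]=[CH:4]\[CH:8]=[CH:2]/[CH3:5]`, and how much does the barrier of this step depend on the way it is calculated?

One bond has to be made and one has to be broken: H7-C5 forms and H7-C7 breaks. The step drawn here, read from left to right, is a [1,5]-sigmatropic hydrogen shift. Let us read the molecules along the chain. The reactant, `[CH2:5]=[CH:2]/[CH:8]=[CH:4]\[CH2:7]Cl`, is an open chain of five carbons in the sequence C7, C4, C8, C2, C5, with no ring anywhere. C7 is a saturated end: it carries the chlorine, the hydrogen H7 and one further hydrogen. C4, C8 and C2 carry one hydrogen each, and C5 is a methylene end with two hydrogens. The two double bonds lie between C4 and C8 and between C2 and C5, with the single bond C8-C2 between them. The double bond between C4 and C8 is drawn cis, with C7 and C2 on the same side. Counting from C7 as atom one, C5 is atom five, so the two atoms that exchange H7 are the two ends of the chain. The carbon skeleton stays as it is, and the chlorine stays on C7. Among the carbons, the changes are changes of order: C7-C4 rises to a double bond and C8-C2 rises to a double bond, while C4-C8 drops to a single bond and C2-C5 drops to a single bond. In the product, `[CH3:5]/[CH:2]=[CH:8]\[CH:4]=[CH:7]/Cl`, C5 is now a methyl group holding the former H7, and C7 now bears the chlorine and one hydrogen on a double bond, with both new double bonds drawn cis.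

On geometries from B3LYP-D3(BJ)/def2-SVP throughout: electronic energies in the gas phase, with barriers from the reactant at its lowest located minimum. 38.6 kcal/mol at B3LYP/def2-SVP, 36.6 kcal/mol at B3LYP-D3(BJ)/def2-SVP: this step's barrier moves by -2.0 kcal/mol between the two. That move has a median of -1.2 kcal/mol in its class (502 steps computed alike) and runs from -2.9 kcal/mol to +0.6 kcal/mol in eight of ten: this step lies inside that span. In eight of ten or more of these steps the class's median, added to the barrier at B3LYP/def2-SVP, gave the barrier at B3LYP-D3(BJ)/def2-SVP to within 1.8 kcal/mol: on a next step of the class computed alike allow for that much. For this step too the sum came within the allowance: 37.4 kcal/mol, 0.8 kcal/mol from its barrier at B3LYP-D3(BJ)/def2-SVP.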